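A: Start with `C=[CH:4][N:9](C)[NH:5][N:7]=[O:1]`. N9 carries a methyl group, the vinyl carbon C4 and the neighbour N5. N5 bears one hydrogen and is bonded to N7, and N7 is double-bonded to the terminal oxygen O1.

B: And the other end of the step?

A: `C=[CH:4][O:1]/[N:7]=[NH+:5]\[N-:9]C`. The vinyl group now sits on oxygen. N9 keeps its methyl group and has a formal negative charge, while N5 has a formal positive charge and is double-bonded to N7.

B: Then the vinyl carbon changes partners. Which bonds does that involve?

A: C4-O1 forms and N9-C4 breaks, both in the same step. In the drawing, N7-O1 drops to a single bond. The chain from N9 through N5 and N7 to O1 stays connected throughout, and the hydrogen stays on N5.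

B: A neutral molecule becomes one drawn with separated formal charges. How high is the saddle point, and where does the product minimum lie against the reactant minimum?

A: A word on the convention before any energy: barriers are counted from the minimum at the reactant end of the path; unless something else is named they are given in electronic energy, in the gas phase, at B3LYP-D3(BJ)/def2-SVP. The saddle point and both minima were optimised there, and the other levels are single points on those structures.

B: Then the own level of the geometries, please.

A: For the vinyl shift the calculation finds a barrier in electronic energy above the minimum at the reactant end of the path at B3LYP-D3(BJ)/def2-SVP in the gas phase that comes to 61.1 kcal/mol. The product side comes with a reaction energy of 25.2 kcal/mol in electronic energy between the minima at the two ends of the path at B3LYP-D3(BJ)/def2-SVP in the gas phase.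

B: What does the dispersion term contribute to that barrier?

A: Leaving it out yields a barrier in electronic energy above the minimum at the reactant end of the path at B3LYP/def2-SVP//B3LYP-D3(BJ)/def2-SVP in the gas phase that comes to 61.0 kcal/mol. As computed, at B3LYP-D3(BJ)/def2-SVP, in electronic energy, the D3(BJ) dispersion term moves the barrier, counted from the minimum at the reactant end of the path, by 0.0 kcal/mol, which counts as about the same. The product minimum then has a reaction energy of 23.3 kcal/mol in electronic energy between the minima at the two ends of the path at B3LYP/def2-SVP//B3LYP-D3(BJ)/def2-SVP in the gas phase.

B: And the third level, with the other basis set?

A: There the single points give a barrier in electronic energy above the minimum at the reactant end of the path at ωB97M-V/def2-TZVP//B3LYP-D3(BJ)/def2-SVP in the gas phase that comes to 63.0 kcal/mol, along with a reaction energy of 27.5 kcal/mol in electronic energy between the minima at the two ends of the path at ωB97M-V/def2-TZVP//B3LYP-D3(BJ)/def2-SVP in the gas phase.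

B: How does that barrier stand against the starting level?

A: Set against B3LYP-D3(BJ)/def2-SVP, ωB97M-V/def2-TZVP//B3LYP-D3(BJ)/def2-SVP raises the barrier, counted from the minimum at the reactant end of the path, by 2.0 kcal/mol, both in electronic energy in the gas phase.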